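Which bonds change in the step `C[CH:6]=[N+:1]=[N-:9].CC/[CH:5]=[CH:3]/C>>CC[C@@H:5]1[C@@H:6](C)[N:1]=[N:9][C@H:3]1C`, and how is its reaction energy corrected? A methyl group sits on C6, the carbon end of the diazo compound diazoethane; on the alkene, C5 bears an ethyl group and C3 a methyl group, and these two groups stand trans across the double bond. The step drawn here, read from left to right, is a 1,3-dipolar cycloaddition of a diazo compound to an alkene. The left side holds two molecules: diazoethane, with N1 as its central nitrogen and N9 as its terminal nitrogen, and the open-chain alkene of five carbons. The right side holds one neutral molecule, a five-membered ring of C6, N1, N9, C3 and C5. Two bonds form: C6-C5 joins the carbon end of the diazo compound to the ethyl-bearing alkene carbon, and N9-C3 joins its terminal nitrogen to the methyl-bearing alkene carbon. C6-N1 drops to a single bond, and C5-C3 drops to a single bond. The formal positive charge on N1 and the formal negative charge on N9 are gone. C3, C5 and C6 are stereocentres in the product as drawn. Energies, geometries and harmonic frequencies alike come from B3LYP-D3(BJ)/def2-SVP, gas phase; the two reaction energies told here are taken between the separate, relaxed molecules of the two sides, as the product side's energy less the reactant side's; in this class two molecules become one. For this step the calculation gives a reaction energy of -35.6 kcal/mol in electronic energy and of -30.3 kcal/mol with zero-point energy: its correction is +5.3 kcal/mol. Every vibration keeps some energy even at absolute zero, its zero-point energy; two molecules end as one, so free motion has turned into further vibrations, and the product side holds more zero-point energy. Over 22,029 computed steps of every class in which two molecules become one (up to 28 non-hydrogen atoms), the corrections centre on a median of +4.5 kcal/mol, with four in five between +3.4 kcal/mol and +5.6 kcal/mol; a step of an unknown class can go by this: add 4.5 kcal/mol to its electronic reaction energy, give or take 1.1 kcal/mol. That count is mostly of cycloadditions, though, and a whole class of any kind can lie outside its margin. Counting this class alone, 719 steps give a median correction of +4.9 kcal/mol, four in five between +4.1 kcal/mol and +5.6 kcal/mol; this step lies inside that range. To estimate the reaction energy with zero-point energy of a further step of this class, add 4.9 kcal/mol to its electronic reaction energy and allow 0.8 kcal/mol (how far that range reaches from its median); what the margin covers is the correction's spread, not the error of a reaction energy. Here the rule by the count of molecules yields -31.1 kcal/mol and the calculation -30.3 kcal/mol: a gap of 0.8 kcal/mol, inside that rule's margin of 1.1 kcal/mol. With the class known, -35.6 kcal/mol plus 4.9 kcal/mol comes to -30.7 kcal/mol, which leaves 0.4 kcal/mol to the computed -30.3 kcal/mol, inside the class's margin of 0.8 kcal/mol; of the two the class's rule lands nearer.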